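What happens when this three-nitrogen chain meets cyclopropene, and how high is the barrier?

Start from the drawing, `COC(=O)[N-:2]/[N+:6](C)=[N:8]/C.C1[CH:7]=[CH:9]1>>COC(=O)[N:2]1[N:6](C)[N:8](C)[C@H:7]2C[C@@H:9]12`, and look at what sits on each reacting atom. In the chain, N2 bears the ester group, a methoxycarbonyl unit attached through its carbonyl carbon, and carries a formal negative charge. N6, the middle nitrogen, bears a methyl group and a formal positive charge; it is joined to N2 by a single bond and to N8 by a double bond. N8, the other end of the chain, bears a methyl group of its own. The formal charges cancel, so the molecule as a whole is neutral. The partner is cyclopropene: C7 and C9 are joined by a double bond, each bears one hydrogen, and both are tied to the same methylene carbon, which closes a three-membered ring.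

Now read across the arrow. The two ends of the chain are N2 and N8, and the two alkene carbons are C7 and C9, so three atoms and two atoms can join into one ring. In the product N8 is bonded to C7 and N2 is bonded to C9, which gives a five-membered ring of N2, N6, N8, C7 and C9. That ring shares the C7-C9 edge with the three-membered ring, so the product is bicyclic. The substituents stay in place: the ester group on N2, one methyl group on N6 and one on N8. Neither N2 nor N6 has a formal charge in the product. Two bonds form in this step, and the drawn product has single bonds where the reactants had double bonds. In the calculation the reacting atoms form a ring of five atoms at the saddle point, and the arrangement is exo.

Each number in a solvent rests on single points at the gas-phase geometries, in electronic energy at B3LYP-D3(BJ)/def2-SVP, and is set against the gas phase; the barrier is counted from the complex of the two partners; up to 0.5 kcal/mol counts as about the same. The calculation gives this step a barrier of 5.6 kcal/mol in the gas phase. With the conductor-like model, acetonitrile raises the barrier by 1.5 kcal/mol; toluene raises it by 0.8 kcal/mol. With SMD, acetonitrile raises the barrier by 1.3 kcal/mol; toluene raises it by 0.5 kcal/mol: the second counts as about the same as in the gas phase. The conductor-like model and SMD lie within 0.5 kcal/mol of each other in the barrier, for each solvent. Charges are IAO charges. The labelled atoms are N2 with its ester group, N6 and N8 with their methyl groups, and the alkene carbons C7 and C9: N8-C7 forms, N2-C9 forms, N8-N6 drops to a single bond and C7-C9 drops to a single bond. At the transition state the labelled atoms bear 0.15 e less charge, signs aside, than at the reactant end of the path. Of every 100 steps computed alike whose labelled atoms bear over 0.10 e less charge, signs aside, at the transition state, acetonitrile in the conductor-like model lowers the barrier in 30, leaves it about the same in 35 and raises it in 35: this step is one of the 35 with the higher barrier; in SMD acetonitrile raises this step's barrier.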